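Which bonds have to be made and broken in `C[C:1](=O)[O:9]/[CH:8]=[CH:5]\[CH:4]=[N:2]\c1ccc([N+](=O)[O-])cc1>>C[C:1](=O)[N:2](c1ccc([N+](=O)[O-])cc1)/[CH:4]=[CH:5]\[CH:8]=[O:9]`? N2-C1 forms and O9-C1 breaks. The step drawn here, read from left to right, is a 1,5-shift of an acyl group from oxygen to nitrogen.

The reactant is an open chain of five atoms, O9, C8, C5, C4 and N2, with an ester at one end and an imine at the other. O9 is the single-bonded oxygen of the ester: it is joined to the carbonyl carbon C1 and to C8. C1 also carries a methyl group and a carbonyl oxygen, and both stand unchanged on the two sides of the reaction as drawn. C8, C5 and C4 each carry one hydrogen. C5-C8 is drawn as a double bond, with O9 and C4 cis across it. C4-C5 is drawn as a single bond, and N2-C4 as a double bond. N2 carries a benzene ring with a nitro group para to the nitrogen, and across N2-C4 this ring stands trans to C5. The nitro group is drawn with its formal charges, a positive nitrogen and a negative oxygen, and the molecule as a whole is neutral.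

Beyond N2-C1 and O9-C1, four bonds of the chain change their order in the same step. N2-C4 drops to a single bond, C4-C5 rises to a double bond, C5-C8 drops to a single bond and C8-O9 rises to a double bond. In the product, N2 bears the acyl carbon C1, the aryl ring and C4, each by a single bond, so the nitrogen is now that of an amide. C8 is now an aldehyde carbon with O9 as its carbonyl oxygen, and the new double bond C4-C5 has N2 and C8 cis across it.

Both barriers count from the reactant at its lowest located minimum, at B3LYP-D3(BJ)/def2-SVP, with geometries and harmonic frequencies of that level, as an ideal gas at 298.15 K and 1 atm; in this class one molecule passes through the saddle point. From electronic to Gibbs free energy a barrier adds three changes: zero-point energy, thermal enthalpy, and entropy times minus the temperature. 14.2 kcal/mol in electronic energy, 16.2 kcal/mol in free energy: a correction of +2.0 kcal/mol. By itself the entropy term is +3.0 kcal/mol: on one molecule's way to the saddle point, translation and nearly all rotation stay as they were. 96 reactions of the class are counted: their median correction is +2.0 kcal/mol, and four of five run from +1.2 kcal/mol to +2.5 kcal/mol; here it lies inside that range. What to try on a further reaction of the class: add 2.0 kcal/mol, allow a margin of 0.8 kcal/mol; at least four cases in five stayed inside that. Here: 16.2 kcal/mol by the sum, 16.2 kcal/mol by the calculation: 0.0 kcal/mol apart, inside the margin.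

How often such an estimate holds was counted on some computed cases of the class; for further cases it may hold less often.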